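What did the forecaster have to go on? Only the drawn structures, the list of changing bonds, and the questions. It had no energy and no geometry. The reactant is `[H]/N=[C:6](/O)[CH2:7]/[C-:9]=[O+:3]/[H]`, the product `[H]/N=[C:6](/O)[C:9]([OH:3])=[CH2:7]`. In the reactant C6 is bonded to the methylene carbon C7, and C7 is bonded to C9, which carries a formal negative charge beside a formally positive O3. In the product C6 sits on C9. So C6-C9 forms and C6-C7 breaks, and the three carbons make up the ring of three atoms at the transition state.

How was the height of the climb estimated? The forecaster pictured C6 sliding across from C7 to C9 through a bridged arrangement. The forecaster reasoned that lone-pair donation from O3 would make C9 a poorer receiver of the migrating group, which should add to the barrier. It reasoned that the substituents on C6 could steady the bridging carbon, and that the conversion should release much energy. The forecaster concluded that the climb would stay small.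

Where on the path would the saddle point lie? The forecaster argued that a strong release of energy should push the transition state toward the reactant side. It therefore expected C6-C7 to be only partly stretched, and it expected the C6-C9 contact to be still long.

What has to be known to test this? The geometry comes up for inspection at the outset. The calculation gives C6-C7 at 1.52 Å at the reactant end of the path. At the saddle point the calculation gives C6-C9 at 1.73 Å and C6-C7 at 1.73 Å at the transition state, and it gives C6-C9 at 1.49 Å at the product end of the path. The stationary point carries a single imaginary frequency of 582i cm-1.

Lengths alone do not say how far a bond has changed, so a measure is needed: by bond order is meant the Wiberg bond order in the IAO basis, by charge the IAO charge, at B3LYP-D3(BJ)/def2-SVP. On that measure the calculation gives a bond order of 0.57 for C6-C9 at the transition state and a bond order of 0.59 for C6-C7. As to the overall progress, the two forming and breaking bonds have made 47% of their change in bond order on average.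

How high is the climb? A convention has to be fixed: what follows is electronic energy at ωB97M-V/def2-TZVP on geometries from B3LYP-D3(BJ)/def2-SVP in the gas phase wherever nothing else is named, with each barrier counted from the minimum at the reactant end of the path. The calculation gives a barrier of 24.5 kcal/mol in electronic energy above the minimum at the reactant end of the path at ωB97M-V/def2-TZVP//B3LYP-D3(BJ)/def2-SVP in the gas phase. For the whole step it gives a reaction energy of -42.4 kcal/mol in electronic energy between the minima at the two ends of the path at ωB97M-V/def2-TZVP//B3LYP-D3(BJ)/def2-SVP in the gas phase.

Now the guesses, one at a time. On the barrier: the blind forecast of 17.0 kcal/mol for the barrier in electronic energy above the minimum at the reactant end of the path at ωB97M-V/def2-TZVP//B3LYP-D3(BJ)/def2-SVP in the gas phase came out 7.5 kcal/mol too low. On the place of the saddle point along the path: the blind forecast that the transition state would be early does not hold: this is a central transition state. On the new bond: the blind forecast of 2.18 Å for C6-C9 at the transition state came out 0.45 Å too long. On the old bond: the forecast of 1.87 Å for C6-C7 came out 0.14 Å too long, which counts as a hit.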